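A: Start from the reactant, `[H]/N=[C:7]([C:3](N)=O)\[C:1](N)=[N:5]\N`. C7 is an imine carbon that carries two carbon groups. One is the carboxamide carbon C3, with its carbonyl oxygen and amino group. The other is C1, which bears an amino group and a double bond to N5. N5 in turn bears an amino group of its own.

B: And the product, `N=[C:7]=[C:1](N)[N:5](N)[C:3](N)=O`?

A: The whole carboxamide group has moved. C3-C7 breaks and C3-N5 forms. In the drawing C1-N5 drops to a single bond and C1-C7 rises to a double bond. C7 now holds two double bonds, one to its nitrogen and one to C1.

B: So C3 travels from C7 to N5 across C1. Which atoms are involved at the saddle point?

A: C3, C7, C1 and N5. At the saddle point these reacting atoms form a ring of four atoms.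

B: Then the questions are plain. How high is the barrier for this shift, and how much does the number move when other levels are applied to the same stationary points?

A: A convention comes before any energy: the level is B3LYP-D3(BJ)/def2-SVP in the gas phase and the energies are given in electronic energy, unless something else is named; a barrier is counted from the minimum at the reactant end of the path.

B: Good. What does the geometry's own level give?

A: The calculation gives a 58.6 kcal/mol barrier in electronic energy above the minimum at the reactant end of the path at B3LYP-D3(BJ)/def2-SVP in the gas phase. For the energy change of the step it gives a reaction energy of 21.9 kcal/mol in electronic energy between the minima at the two ends of the path at B3LYP-D3(BJ)/def2-SVP in the gas phase.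

B: Next the level that keeps the basis set and leaves out the correction term.

A: There the calculation gives a 59.1 kcal/mol barrier in electronic energy above the minimum at the reactant end of the path at B3LYP/def2-SVP//B3LYP-D3(BJ)/def2-SVP in the gas phase, and in electronic energy in the gas phase, the change from B3LYP-D3(BJ)/def2-SVP to B3LYP/def2-SVP//B3LYP-D3(BJ)/def2-SVP moves the barrier, counted from the minimum at the reactant end of the path, by 0.5 kcal/mol, which counts as about the same.

B: And the energy change of the step?

A: The calculation gives a reaction energy of 21.9 kcal/mol in electronic energy between the minima at the two ends of the path at B3LYP/def2-SVP//B3LYP-D3(BJ)/def2-SVP in the gas phase.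

B: Now the third level.

A: Here the calculation gives a 59.7 kcal/mol barrier in electronic energy above the minimum at the reactant end of the path at M06-2X/def2-TZVP//B3LYP-D3(BJ)/def2-SVP in the gas phase, beside a reaction energy of 19.9 kcal/mol in electronic energy between the minima at the two ends of the path at M06-2X/def2-TZVP//B3LYP-D3(BJ)/def2-SVP in the gas phase.

B: And its shift against the geometry's own level?

A: By the calculation, in electronic energy in the gas phase, the change from B3LYP-D3(BJ)/def2-SVP to M06-2X/def2-TZVP//B3LYP-D3(BJ)/def2-SVP raises the barrier, counted from the minimum at the reactant end of the path, by 1.1 kcal/mol.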